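Here is the step on the board, friends: `Clc1ccc([CH:4]=[N+:5]=[N-:3])cc1.CC[C:6]#[CH:2]>>CC[C:6]1=[CH:2][N:3]=[N:5][C@H:4]1c1ccc(Cl)cc1`. At first sight the forecaster pictured a dipole with C4 and N3 as its two ends. As drawn, from left to right, this step is a 1,3-dipolar cycloaddition of a diazo compound to an alkyne. Partner A is `[N-:3]=[N+:5]=[CH:4]c1ccc(Cl)cc1`, which bears N3, C4 and N5, and partner B is `[CH:2]#[C:6]CC`, which bears C2 and C6.

Let us read the drawing slowly before we reach for anything else. C4 carries a hydrogen and the chloroaryl group. C6 carries the ethyl group, and C2 is the end of the triple bond, with its one hydrogen. C4-C6 forms and N3-C2 forms, so a five-membered ring closes through C4, N5, N3, C2 and C6. The new bond C4-C6 joins the carbon with the chloroaryl group to the carbon with the ethyl group.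

Now we follow the forecaster up the hill, with nothing but these structures to go on. The forecaster reasoned that the nucleophilic diazo carbon would prefer the terminal alkyne carbon, and that this path should carry an extra electronic penalty. The chloroaryl group should stabilize the reactant by spreading charge over the dipole, and that would raise the barrier a little. The ethyl group was thought to donate electrons and to make the alkyne a poorer acceptor. The forecaster concluded that the barrier would lie somewhat above that of the plain pairing of diazomethane with an alkyne.

The lengths came next in its thinking. The forecaster expected the carbon end of the dipole to be the more nucleophilic one. The forecaster reasoned that C4 would pair with the electrophilic alkyne carbon sooner, so C4-C6 should stand clearly shorter than N3-C2 at the transition state. The forecaster also reasoned that two new sigma bonds would replace two pi bonds, so the step should be strongly exothermic. The transition state should then lie early, with both forming bonds still long.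

Now we turn to the calculation, and we take its convention down at the side of the board: here the level is M06-2X/def2-TZVP//B3LYP-D3(BJ)/def2-SVP in the gas phase, energies are told in electronic energy and a barrier is measured from the separated molecules, save where something else is named. For the step as a whole we have a reaction energy that comes to -47.1 kcal/mol in electronic energy between the separate, relaxed molecules of the two sides at M06-2X/def2-TZVP//B3LYP-D3(BJ)/def2-SVP in the gas phase. The climb itself comes out as a 19.3 kcal/mol barrier in electronic energy above the separated molecules at M06-2X/def2-TZVP//B3LYP-D3(BJ)/def2-SVP in the gas phase. The blind forecast of 18.5 kcal/mol for the barrier in electronic energy above the separated molecules at M06-2X/def2-TZVP//B3LYP-D3(BJ)/def2-SVP in the gas phase proved 0.8 kcal/mol too low, which counts as a hit.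

Let us pause on the frontier orbitals of the two molecules. Partner A brings the HOMO of partner A at -5.7 eV at B3LYP-D3(BJ)/def2-SVP and the LUMO of partner A at -1.8 eV at B3LYP-D3(BJ)/def2-SVP. Partner B brings the HOMO of partner B at -7.3 eV at B3LYP-D3(BJ)/def2-SVP and the LUMO of partner B at 1.0 eV at B3LYP-D3(BJ)/def2-SVP. The gap from the HOMO of partner B to the LUMO of partner A at B3LYP-D3(BJ)/def2-SVP, 5.4 eV, is smaller than the gap from the HOMO of partner A to the LUMO of partner B at B3LYP-D3(BJ)/def2-SVP, 6.7 eV.

Next we draw the saddle point, which carries a single imaginary frequency of 464i cm-1. The optimised structure has a C4-C6 distance of 2.27 Å at the transition state. The forecast of 2.24 Å for C4-C6 proved 0.03 Å too short, which counts as a hit. On the nitrogen side of the ring we find an N3-C2 distance of 2.24 Å. The forecast of 2.52 Å for N3-C2 proved 0.28 Å too long. In the finished ring these two bonds stand at a C4-C6 distance of 1.51 Å at the product end of the path and an N3-C2 distance of 1.43 Å. The path runs in one stage.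

How far have the bonds come at the saddle point? Bond orders are Wiberg bond orders in the IAO basis and charges are IAO charges, at B3LYP-D3(BJ)/def2-SVP. The bond order of C4-C6 at the transition state, 0.29, and that of N3-C2, 0.29, are about the same. C4-C6 has covered 29% of the way to its product bond order at the transition state, and N3-C2 has covered 26% of the way to its product bond order. At the transition state, C4-C6 and N3-C2 are about equally far along, with a synchronicity of 0.95 at the transition state. The bonds of the two partners stand at a C4-N5 bond order of 1.26 at the transition state, a C6-C2 bond order of 2.54 and an N3-N5 bond order of 2.27. On the charge side of the ledger, partner A has given up 0.06 e of charge at the transition state, and partner B has taken up 0.06 e of charge at the transition state. The two forming bonds have made 28% of their change in bond order on average at the transition state. The blind forecast that the transition state would be early holds: the transition state is early.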